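Notes to self, pyrone step. Reading `O=c1[cH:5][cH:1][c:4](C(F)(F)F)[cH:7]o1` around the ring: C7 sits next to the ring oxygen, C5 sits next to the carbonyl carbon, and the trifluoromethyl group stands on C4, which is bonded to C7 and to C1. In the alkyne `C[C:2]#[C:3]Br`, C2 carries the methyl group and C3 carries the bromine. The step as drawn: `O=c1o[cH:7][c:4](C(F)(F)F)[cH:1][cH:5]1.C[C:2]#[C:3]Br>>C[C:2]1=[C:3](Br)[C@@H:5]2C(=O)O[C@H:7]1[C:4](C(F)(F)F)=[CH:1]2`. The step drawn here, read from left to right, is a Diels-Alder reaction of a 2-pyrone with an alkyne. Two bonds form, C5-C3 and C7-C2, so the bromine-bearing C3 ends up bonded to C5 and the methyl-bearing C2 ends up bonded to C7. C1-C4 rises to a double bond in the drawn product, C2-C3 drops from a triple to a double bond, and C1-C5 and C4-C7 drop to single bonds.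

The forecaster reasoned that the ring carbonyl and the trifluoromethyl group would drain electron density from the pyrone, which would then act as the acceptor. The forecaster reasoned that the methyl group and the bromine lone pairs would make the alkyne the donor. It reasoned that C7 would be the most electron-deficient terminus and that C2 would carry the larger donor coefficient. The forecaster expected C7-C2 to run ahead of C5-C3 on those grounds. The forecaster argued that the alkyne could not stabilise a zwitterion or diradical well enough to split the step, so it would run in one stage. The forecaster judged that the sluggish alkyne and the lost ring conjugation would pull against the push-pull match and the bromine and trifluoromethyl activation. The forecaster expected a central transition state.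

Now the path itself. Barriers are counted from the complex of the two partners; unless something else is named they are given in electronic energy, in the gas phase, at B3LYP-D3(BJ)/def2-SVP. By bond order is meant the Wiberg bond order in the IAO basis, by charge the IAO charge. The atoms to watch are C5, C3, C7 and C2. 38% into the stretch of the path in which the bonds change, the electronic energy at B3LYP-D3(BJ)/def2-SVP in the gas phase stands at 25.8 kcal/mol above the complex of the two partners; C5-C3 is 2.32 Å long (bond order 0.28), C7-C2 is 2.22 Å long (0.32). Where does the transition state lie on that stretch? The transition state comes at 38% of the stretch of the path in which the bonds change. The blind forecast that the transition state would be central does not hold: the two forming bonds have made 31% of their change in bond order at the transition state, on average: by that measure (under 40% early, over 60% late) it is early; where it lies on the way, in per cent of the stretch, is another measure.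

How high is the barrier? The calculation gives a barrier of 28.8 kcal/mol in electronic energy above the complex of the two partners at ωB97M-V/def2-TZVP//B3LYP-D3(BJ)/def2-SVP in the gas phase, beside a barrier of 25.8 kcal/mol in electronic energy above the complex of the two partners at B3LYP-D3(BJ)/def2-SVP in the gas phase. The blind forecast of 24.0 kcal/mol for the barrier in electronic energy above the complex of the two partners at B3LYP-D3(BJ)/def2-SVP in the gas phase came out 1.8 kcal/mol too low, which counts as a hit.

The shape of the path: the blind forecast that the path would run in one stage holds: the path has a single stage. Do C7-C2 and C5-C3 change together or one after the other? The forecast that C7-C2 would change before C5-C3 along the path stays open: the calculation does not settle it. C7-C2 is half changed at 49% of the stretch of the path in which the bonds change; C5-C3 is half changed at 53% of that stretch.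

The same two bonds, C5-C3 and C7-C2, come up once more on the way down. 97% into the stretch of the path in which the bonds change, the electronic energy at B3LYP-D3(BJ)/def2-SVP in the gas phase stands at 20.0 kcal/mol below the complex of the two partners; C5-C3 is 1.66 Å long (bond order 0.91), C7-C2 is 1.59 Å long (0.92). At 97% of that stretch the path is not yet at its end: the energy there lies 16.3 kcal/mol above the minimum at the product end of the path. The step comes with a -36.3 kcal/mol reaction energy in electronic energy between the minima at the two ends of the path at B3LYP-D3(BJ)/def2-SVP in the gas phase.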